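The ring in which the bonds change has six atoms at the transition state, and the reaction that builds it is `Br[C:3](=[CH2:4])[CH:9]=[O:1].C1[CH:7]=[CH:2]1>>Br[C:3]1=[CH:9][O:1][C@H:2]2C[C@H:7]2[CH2:4]1`. Those six atoms are O1, C9, C3, C4, C7 and C2, and the transition state is endo.

Which atoms does each partner bring? Four come from `C=C(Br)C=O`, and two come from `C1=CC1`.

What does the open-chain partner offer? Its chain runs O1, C9, C3, C4. O1 is double-bonded to C9, the aldehyde carbon, and C9 is single-bonded to C3. C3 carries the bromine and is double-bonded to C4, a methylene end. Two double bonds flank one single bond, and the chain ends in O1 and C4.

What does the other partner offer? It is a three-membered ring of carbon atoms. C7 and C2 share its double bond and carry one hydrogen each, and the third carbon is a methylene group joined to both.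

Which new bonds join the partners? Two bonds form: C4-C7 and O1-C2. The methylene end of the chain goes to one carbon of the ring double bond, and the oxygen goes to the other.

What becomes of the old bonds? C4-C3 drops to a single bond, and C9-O1 drops to a single bond. C3-C9 rises to a double bond. C7-C2 drops to a single bond and remains in place as an edge of the three-membered ring.

What does the product look like as drawn? In `Br[C:3]1=[CH:9][O:1][C@H:2]2C[C@H:7]2[CH2:4]1` a six-membered ring runs through O1, C9, C3, C4, C7 and C2, and it shares the edge between C7 and C2 with the three-membered ring. The bromine remains on C3, and O1 now links C9 and C2.

No structure was relaxed in a solvent: each number there rests on single points at the gas-phase geometries and is set against the gas phase; energies are electronic, at B3LYP-D3(BJ)/def2-SVP, the barrier counted from the complex of the two partners; 0.5 kcal/mol or less counts as about the same.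

For this step the calculation finds a barrier of 9.2 kcal/mol in the gas phase.

The conductor-like model lowers the barrier by 0.2 kcal/mol in acetonitrile and lowers it by 0.1 kcal/mol in toluene: both count as about the same as in the gas phase.

SMD lowers the barrier by 0.2 kcal/mol in acetonitrile and leaves it unchanged to the tenth of a kcal/mol in toluene: both count as about the same as in the gas phase.

The conductor-like model and SMD lie within 0.5 kcal/mol of each other in the barrier, for each solvent.

The charges are IAO charges.

The labelled atoms are O1 and C9 of the carbonyl group, C3 with its bromine, the methylene end C4, and C7 and C2 of the ring double bond; at them C4-C7 and O1-C2 form, C3-C9 rises to a double bond, and C4-C3, C9-O1 and C7-C2 each drop to a single bond.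

At the transition state the labelled atoms bear about as much charge, signs aside, as at the reactant end of the path.

Take 100 steps computed alike whose labelled atoms bear about as much charge, signs aside, at the transition state: acetonitrile in the conductor-like model lowers the barrier in 55 of them, leaves it about the same in 33 and raises it in 12; this step is among the 33 with about the same barrier; in SMD acetonitrile leaves this step's barrier about the same.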